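`O=C[C@@H:3]1[CH2:1][C:4](c2ccccc2)=[N:7]1>>O=C/[CH:3]=[N:7]\[C:4](c1ccccc1)=[CH2:1]`

`c1ccc([C:4]2=[N:7][C@H:3](C3CC3)[CH2:1]2)cc1>>c1ccc([C:4](/[N:7]=[CH:3]\C2CC2)=[CH2:1])cc1`

Each of the two reactions drawn here, read from left to right, is a four-electron ring opening of a 1-azetine.

One group separates the two starting materials: the formyl member carries a formyl group on C3, and the cyclopropyl member carries a cyclopropyl group on that same carbon. Everything else in the two drawings is identical. Each starting material is a four-membered ring made of C3, C1, C4 and N7. C4 bears a phenyl group and is double-bonded to N7, C1 is a plain methylene, and C3 bears one hydrogen as well as the varied group.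

The bond changes are the same for both members. C1-C3 breaks and the ring opens. C1-C4 rises to a double bond, N7-C3 rises to a double bond, and C4-N7 drops to a single bond. The varied group sits directly on C3, an atom that loses a bond, at one end of the breaking C1-C3 bond. Neither group has a bond of its own that changes in the drawing.

Each product is an open chain with the same atoms as its ring. The methylene C1 is double-bonded to C4, C4 keeps the phenyl group and is joined to N7, and N7 is double-bonded to C3, which keeps its hydrogen and the varied group.

The barriers are given in electronic energy, in the gas phase; a barrier means, for both members, the height above the reactant at its lowest located minimum; at 1.0 kcal/mol or less a gap counts as too close to call; no structure is optimised anew for either level: the geometries are those of B3LYP-D3(BJ)/def2-SVP.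

The formyl member comes to a barrier of 32.7 kcal/mol at B3LYP/def2-SVP, the cyclopropyl member to one of 37.6 kcal/mol: the formyl member has the lower barrier, by 4.9 kcal/mol.

At B3LYP-D3(BJ)/def2-SVP the barrier is 31.4 kcal/mol for the formyl member and 36.6 kcal/mol for the cyclopropyl member: the formyl member has the lower barrier, by 5.2 kcal/mol.

The change from B3LYP/def2-SVP to B3LYP-D3(BJ)/def2-SVP moves the formyl member's barrier by -1.3 kcal/mol and the cyclopropyl member's by -1.0 kcal/mol; the gap between the two, counted as the cyclopropyl member's barrier less the formyl member's, changes from +4.9 kcal/mol to +5.2 kcal/mol, by 0.3 kcal/mol.

Taking the counted pairs of the class together, 399 pairs of 336 reactions, the sizes of the moves have these medians: 0.3 kcal/mol for a barrier, 0.2 kcal/mol for a gap; for eight of ten gaps the move is 0.8 kcal/mol or less; among the 266 pairs with a called gap at B3LYP/def2-SVP the order is the same at B3LYP-D3(BJ)/def2-SVP for 254, the other way round for none and too close to call for 12; this pair is one of those counted.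

Where a further pair of the class comes in, the gap at B3LYP-D3(BJ)/def2-SVP is usually found within 0.8 kcal/mol of the gap at B3LYP/def2-SVP; the barriers themselves move somewhat further: 0.3 kcal/mol in the median against 0.2 kcal/mol, less than twice as far; what is counted is what the change of level does to a pair's gap, not the error of either level.

With 0.3 kcal/mol, the move of this pair's gap lies within the allowance of 0.8 kcal/mol; the formyl member has the lower barrier at B3LYP/def2-SVP and at B3LYP-D3(BJ)/def2-SVP alike: the order holds.

How often such an estimate holds was counted on some computed cases of the class; for further cases it may hold less often.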